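How do I work through this step, `C[C:7]([CH3:5])=[CH:8][C-:4](C)[N+:6]#[C:10]c1ccc(F)cc1>>C[C:7](=[CH2:5])/[CH:8]=[C:4](C)\[N:6]=[CH:10]\c1ccc(F)cc1`, from the drawing to a barrier?

Start with the two bonds that change outright: H5-C5 has to break and H5-C10 has to form. The step drawn here, read from left to right, is a [1,6] shift of hydrogen from a methyl group, cis to the dipole on the far carbon of the vinyl group, to the nitrile carbon of a C-vinyl nitrile ylide, giving a 2-azatriene.

Now read the groups around those atoms. C5 is a methyl carbon on C7, which holds a second methyl group and is double-bonded to C8. C4 carries the formal negative charge and a methyl group. N6 carries the formal positive charge and is triple-bonded to C10, and C10 holds the fluorophenyl ring. In the drawn product, C5-C7 rises to a double bond, C8-C4 rises to a double bond, C7-C8 drops to a single bond, and N6-C10 drops to a double bond.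

So what does the saddle point look like, and how long are the two bonds to H5 there? The optimised structure has 1.43 Å for H5-C10 and 1.31 Å for H5-C5 at the transition state. For comparison, the reactant has an H5-C5 distance of 1.11 Å at the reactant end of the path, and the other end has an H5-C10 distance of 1.10 Å at the product end of the path.

Length alone leaves a question open: how far has each bond come? The charges are IAO charges and the bond orders are of Wiberg's kind, in the IAO basis, at B3LYP-D3(BJ)/def2-SVP. In those terms, H5-C10 has made 43% of its change in bond order at the transition state, and H5-C5 has made 44% of its change in bond order. At the transition state, H5-C5 and H5-C10 are about equally far along.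

Where does that put the saddle point between reactant and product? The two forming and breaking bonds have made 43% of their change in bond order on average at the transition state, and this is a central transition state. The path runs in one stage.

What about the frame that links C5 to N6? The saddle point has a C5-C7 bond order of 1.24 at the transition state and a C8-C4 bond order of 1.26. Beside these stand a C7-C8 bond order of 1.53 and a C4-N6 bond order of 1.43.

What charge does the migrating atom carry? The calculation has H5 with a charge of 0.14 e at the reactant end of the path and H5 with a charge of 0.13 e at the transition state. And the carbon receiving it? Here we have C10 with a charge of -0.10 e at the reactant end of the path and C10 with a charge of -0.01 e at the transition state.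

That leaves the energies, so how high is the pass? Unless something else is named, an energy here is a free energy (harmonic, 1 atm) at ωB97M-V/def2-TZVP on geometries from B3LYP-D3(BJ)/def2-SVP in the gas phase and a barrier is counted from the reactant at its lowest located minimum. The climb comes out as a barrier of 13.1 kcal/mol in free energy (harmonic, 1 atm) above the reactant at its lowest located minimum at ωB97M-V/def2-TZVP//B3LYP-D3(BJ)/def2-SVP in the gas phase.

And where does the step end? Its end point lies at a reaction energy that comes to -23.9 kcal/mol in free energy (harmonic, 1 atm) between the reactant and the product, each at its lowest located minimum at ωB97M-V/def2-TZVP//B3LYP-D3(BJ)/def2-SVP in the gas phase.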